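`C[N+:9](=[CH2:1])[CH2-:4].C[C:5]#[C:7]c1ccc([N+](=O)[O-])cc1`

Two bonds have to be made here, C1-C5 and C4-C7, and you can read both off the reaction as drawn: `C[N+:9](=[CH2:1])[CH2-:4].C[C:5]#[C:7]c1ccc([N+](=O)[O-])cc1>>C[N:9]1[CH2:1][C:5](C)=[C:7](c2ccc([N+](=O)[O-])cc2)[CH2:4]1`. As drawn, from left to right, this step is a 1,3-dipolar cycloaddition of an azomethine ylide to an alkyne.

Take the left-hand partner, `C[N+:9](=[CH2:1])[CH2-:4]`. It is a chain of C1, N9 and C4, with a methyl group on N9. C1 is joined to N9 by a double bond and C4 is joined to N9 by a single bond. Now the right-hand partner, `C[C:5]#[C:7]c1ccc([N+](=O)[O-])cc1`. C5 and C7 are joined by a triple bond, C5 carries a methyl group and C7 carries the nitrophenyl ring. So you have two carbon ends, C1 and C4, and two alkyne carbons, C5 and C7, and the drawing pairs C1 with C5 and C4 with C7.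

Keep one convention in mind: by bond order is meant the Wiberg bond order in the IAO basis. On the right of the arrow, C1-N9 drops to a single bond and C5-C7 drops to a double bond. N9-C4 is drawn as a single bond on both sides. The ring in `CC1=C(c2ccc([N+](=O)[O-])cc2)CN(C)C1` has five members, and you can trace it yourself around the drawing.

What does the drawing leave open? You can ask where the transition state lies on the path, and whether the two forming bonds change together or one after the other. So let us walk from the reactant end to the product end. Energies are given in electronic energy at B3LYP-D3(BJ)/def2-SVP in the gas phase and a barrier is counted from the complex of the two partners, unless something else is named. The path has a single stage.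

Where does the transition state lie? 18% of the stretch of the path in which the bonds change lies before the transition state. Put your eye on C1-C5 and C4-C7: at 18% of the stretch of the path in which the bonds change, the electronic energy at B3LYP-D3(BJ)/def2-SVP in the gas phase is 1.8 kcal/mol above the complex of the two partners, with C1-C5 at 2.43 Å (bond order 0.21), C4-C7 at 2.71 Å (0.11). The computed climb comes out as a 1.8 kcal/mol barrier at B3LYP-D3(BJ)/def2-SVP in the gas phase, in electronic energy, above the complex of the two partners, beside a 3.8 kcal/mol barrier at ωB97M-V/def2-TZVP//B3LYP-D3(BJ)/def2-SVP in the gas phase, in electronic energy, above the complex of the two partners.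

How far have the two forming bonds come there? Early or late is judged here by the bond orders: on average the two forming bonds have come 15% of their way at the transition state (early under 40%, late over 60%), which makes it early; the place on the way, in per cent of the stretch, is a second measure.

Do they change together or one after the other? Along the path C4-C7 lags behind C1-C5.

Where along the stretch does each of them reach the middle of its change? C1-C5 reaches half of its change at 38% of the stretch of the path in which the bonds change, and C4-C7 reaches half of its change at 62% of that stretch.

Stay with C1-C5 and C4-C7 once more: at 50% of the stretch of the path in which the bonds change, the electronic energy at B3LYP-D3(BJ)/def2-SVP in the gas phase is 10.0 kcal/mol below the complex of the two partners, with C1-C5 at 1.85 Å (bond order 0.72), C4-C7 at 2.40 Å (0.38).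

The path goes on beyond the point at 50% of that stretch: the energy there is still 66.1 kcal/mol above the minimum at the product end of the path. The calculation gives a -76.1 kcal/mol reaction energy at B3LYP-D3(BJ)/def2-SVP in the gas phase, in electronic energy, between the minima at the two ends of the path.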